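What happens to this beta-lactone, atom by atom, and which bonds change?

Take the step as drawn, `C[C@@:2]1(c2ccncc2)[CH2:3][C:5](=O)[O:8]1>>C[C:2](c1ccncc1)=[O:8].O=[C:5]=[CH2:3]`, and start with what sits at the reacting atoms: C2 carries a methyl group and a pyridine ring, joined through the ring carbon opposite the ring nitrogen, and C5 carries a carbonyl oxygen.

The step drawn here, read from left to right, is a [2+2] cycloreversion of a beta-lactone to a ketene and a carbonyl compound.

In the reactant, `C[C@@:2]1(c2ccncc2)[CH2:3][C:5](=O)[O:8]1`, four atoms make up the lactone ring: C2, C3, C5 and O8. C2 has no hydrogen. Its four neighbours are the methyl carbon, a carbon of the pyridine ring, C3 and O8, and the drawing gives this centre a defined configuration. C3 is a methylene group between C2 and C5. C5 and O8 belong to the ester group of the ring: C5 is the carbonyl carbon, and O8 links it to C2.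

Two bonds break, and they share no atom. C3-C2 breaks, which parts the methylene carbon from the carbon with the methyl group and the pyridine ring. O8-C5 breaks, which parts the ring oxygen from the carbonyl carbon. The other two ring bonds stay, and each rises to a double bond: C3-C5 and C2-O8. The methyl group and the pyridine ring hold no bond that changes.

Two molecules now stand where the lactone ring stood. The new C2-O8 double bond makes the ketone `C[C:2](=[O:8])c1ccncc1`, and C2 is no longer a stereocentre. The new C3-C5 double bond makes the ketene `[CH2:3]=[C:5]=O`, in which C5 still holds its carbonyl oxygen and C3 is a methylene end.

In this class one molecule passes through the saddle point; level, geometries and harmonic frequencies: B3LYP-D3(BJ)/def2-SVP, gas phase; both barriers count from the reactant at its lowest located minimum.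

The energy that vibrations keep at absolute zero, the zero-point energy, differs between starting point and saddle point: that difference is added.

A correction of -3.0 kcal/mol leads from 48.6 kcal/mol in electronic energy to 45.6 kcal/mol with zero-point energy.

In the 166 reactions counted for this class the median correction is -3.0 kcal/mol, four in five from -3.5 kcal/mol to -2.6 kcal/mol.

Taking 3.0 kcal/mol off the electronic barrier of each of these reactions gave the one with zero-point energy to within 0.5 kcal/mol in at least four cases in five: the margin to keep.

48.6 kcal/mol less 3.0 kcal/mol leaves 45.6 kcal/mol; computed: 45.6 kcal/mol; the gap, 0.0 kcal/mol, lies inside the margin.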